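A: Take this step: `[n:4]1[n:1][c:10]([n:7][n:3][c:11]1-c1ccc(cc1)C(N[C@H]1C[C@H]2C[C@@H](C1)N(C)C2)=O)C.C1[C@@H]2CC[C@H]1[CH:6]=[CH:9]2>>[C@H:9]12[C@:10]3([N:7]=[N:3][C@@:11]([C@H:6]1[C@H]1C[C@@H]2CC1)([N:4]=[N:1]3)c1ccc(C(N[C@H]2C[C@H]3C[C@H](N(C)C3)C2)=O)cc1)C`. The forecaster reasoned that the four ring nitrogens would lower the acceptor orbital of the tetrazine. It reasoned that the amide on the aryl group would lower that orbital slightly further. The forecaster was shown the structures, the changing bonds, the method and what was asked, but no number.

B: What kind of step is it?

A: The reaction is a cycloaddition of an alkene to a tetrazine, as far as the bicycle that still holds nitrogen.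

B: Read me the atoms as drawn.

A: C11 carries the aryl group and C10 the methyl group, and C6 and C9 are the alkene carbons of the norbornene. C11-C6 and C10-C9 form, C6-C9 turns into a single bond, and N7-N3 and N4-N1 rise to double bonds.

B: What height should the barrier have, going by the structures?

A: The forecaster judged that a tetrazine with a methyl and an aryl group would be only moderately activated. It reasoned that bending the tetrazine into a boat and pyramidalising the alkene carbons would cost energy. It expected orbital interaction to repay that cost only in part.

B: And the two forming bonds?

A: The forecaster pictured a fairly early and concerted transition state with slight asynchrony. It reasoned that C10 would lose no aryl conjugation on pyramidalising. C10-C9 should then be the shorter of the forming bonds. The forecaster expected C11 to resist bending because its conjugation with the ring would suffer. C11-C6 should then be the longer one.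

B: What stands behind the calculated numbers?

A: The neural network potential OrbMol v2 provided energies and geometries. The potential imitates ωB97M-V with def2-TZVPD. A small network taught on like steps at the potential's target DFT level corrected both geometries and energies. Barriers count from the two partners' complex, as gas-phase electronic energy.

B: How high is the barrier?

A: This step has a 15.2 kcal/mol barrier. The blind guess of 16.0 kcal/mol for the barrier lay 0.8 kcal/mol too high. The start is one located arrangement of the partners, in one conformer, which need not be the lowest.

B: And the energy of the reaction itself?

A: Here the calculation reports a -21.8 kcal/mol reaction energy, between the two end minima.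

B: How far have the bonds changed at the saddle point?

A: The charges and the Wiberg bond orders are those of GFN2-xTB. The new bonds stand at a bond order of 0.27 for C11-C6 at the saddle point and a bond order of 0.30 for C10-C9. The alkene bond carries a bond order of 1.52 for C6-C9. The nitrogen-nitrogen bonds carry a bond order of 1.51 for N7-N3 and a bond order of 1.56 for N4-N1. Around the aryl carbon the ring has a bond order of 1.26 for N3-C11 and a bond order of 1.21 for C11-N4. Around the methyl carbon it has a bond order of 1.25 for C10-N7 and a bond order of 1.21 for C10-N1.

B: What do the new bonds look like in the product?

A: The optimised product has a C11-C6 separation of 1.56 Å in the path's last minimum and C10-C9 at 1.55 Å in the path's last minimum.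

B: And at the transition state, for the bond at the methyl carbon?

A: The structure there shows C10-C9 measuring 2.14 Å in the transition structure. The guess of 2.20 Å for C10-C9 came out 0.06 Å too long.

B: And the bond at the aryl carbon?

A: The same structure has C11-C6 at 2.20 Å at the saddle. The forecast of 2.27 Å for C11-C6 was 0.07 Å too long.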